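Which bonds change in the rearrangement `Fc1cccc([C@@H:7]([CH2:4][CH:1]=[CH2:9])[CH:2]=[CH2:8])c1>>Fc1cccc(/[CH:7]=[CH:2]/[CH2:8][CH2:9][CH:1]=[CH2:4])c1`, and how high is its barrier?

C9-C8 forms and C4-C7 breaks. These are the one new bond and the one lost bond of the step. The other four changes are changes of order: C1-C4 rises to a double bond, C7-C2 rises to a double bond, C9-C1 drops to a single bond and C2-C8 drops to a single bond.

The reactant shows where these changes come from. C7 is a stereocentre that carries a hydrogen, the aryl ring with its fluorine, C2 and C4. C2 is the inner carbon of a vinyl group whose terminal methylene is C8. C4 is a methylene joined to C1, and C1 is double-bonded to the terminal methylene C9. Reading along the chain gives C8, C2, C7, C4, C1, C9: six carbons in a row, a double bond at each end, and C4-C7 as the single bond in the middle. That chain is the frame of a Cope rearrangement. Its two ends are C8 and C9, so the new bond joins them, and the two double bonds shift one position inward to the atoms of the broken bond. At the saddle point the reacting atoms form a ring of six atoms, a boat.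

The product can be read the same way. C7 is now an alkene carbon with one hydrogen, bound to the aryl ring and joined to C2 by a trans double bond. C8 and C9 are two adjacent methylene groups, and C4 has become the terminal methylene of the double bond to C1. The fluorine and the carbons of the aryl ring stand outside the reacting atoms.

Energies are electronic, at B3LYP-D3(BJ)/def2-SVP; the barrier is counted from the minimum at the reactant end of the path; each number in a solvent rests on single points at the gas-phase geometries and is set against the gas phase; 0.5 kcal/mol or less counts as about the same.

The calculation gives a barrier of 33.9 kcal/mol in the gas phase for this rearrangement.

In acetonitrile the conductor-like model lowers the barrier by 0.4 kcal/mol and SMD lowers it by 0.7 kcal/mol: the first counts as about the same as in the gas phase.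

In toluene the conductor-like model lowers the barrier by 0.2 kcal/mol and SMD lowers it by 0.4 kcal/mol: both count as about the same as in the gas phase.

Between the two solvents in the conductor-like model the barrier differs by 0.2 kcal/mol, which counts as about the same.

Charges are IAO charges.

The labelled atoms are the chain carbons C1, C2, C4, C7, C8 and C9 as drawn, and at them C9-C8 forms, C4-C7 breaks, C1-C4 rises to a double bond, C7-C2 rises to a double bond, C9-C1 drops to a single bond and C2-C8 drops to a single bond.

The labelled atoms bear about as much charge, whatever its sign, at the transition state as at the reactant end of the path.

In every 100 steps computed alike whose labelled atoms bear about as much charge, signs aside, at the transition state, acetonitrile in the conductor-like model lowers the barrier in 54, raises it in 13 and leaves it about the same in 33: this step belongs to the 33 with about the same barrier; in SMD acetonitrile lowers this step's barrier. This step's gas-phase barrier is better taken from ωB97M-V/def2-TZVP, which on the same geometries gives 43.2 kcal/mol.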